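A: The step is `CC/[C:2]([CH-:1][N+:8]#[C:3]C)=[N:4]\C>>CC[c:2]1[cH:1][n:8][c:3](C)[n:4]1C`. One bond has to be made, C3-N4, and none has to be broken outright.

B: Then C1-C2, C3-N8 and C2-N4 stay in place as bonds and only change their order?

A: Yes. Read the left side atom by atom. C3 carries a methyl group and is triply bonded to N8. N8 bears the formal positive charge and is bonded to C1. C1 bears one hydrogen and the formal negative charge. C2 carries the ethyl group and is doubly bonded to N4, and N4 carries a methyl group.

B: So the chain runs C3, N8, C1, C2, N4, and its two ends are the atoms that join?

A: Exactly. The new bond C3-N4 closes a five-membered ring.

B: What becomes of the other three bonds on the right of the drawing?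

A: C2-N4 drops to a single bond, C1-C2 rises to a double bond, and C3-N8 drops to a double bond, so the product is an imidazole.

B: And the groups?

A: The ethyl group stays on C2, the hydrogen stays on C1, and the methyl groups stay on C3 and N4. N8 is the ring nitrogen with no group on it.

B: One molecule goes in and one comes out, then, with no atom lost, and the product is drawn with no formal charges. How high is the barrier to that closure?

A: Each number in a solvent rests on single points at the gas-phase geometries, in electronic energy at B3LYP-D3(BJ)/def2-SVP, and is set against the gas phase; the barrier is counted from the minimum at the reactant end of the path; up to 0.5 kcal/mol counts as about the same. For the closure of C3-N4 the calculation finds a barrier of 1.4 kcal/mol in the gas phase.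

B: Acetonitrile raises the barrier by 1.0 kcal/mol in the conductor-like model and raises it by 1.0 kcal/mol in SMD.

A: Toluene raises the barrier by 0.6 kcal/mol in the conductor-like model and raises it by 0.5 kcal/mol in SMD: the second counts as about the same as in the gas phase.

B: Between the two solvents in the conductor-like model the barrier differs by 0.4 kcal/mol, which counts as about the same.

A: The charges are IAO charges.

B: The labelled atoms are C1, C2, C3, N4 and N8, the five atoms of the chain as drawn, and at them C3-N4 forms, C1-C2 rises to a double bond, C3-N8 drops to a double bond and C2-N4 drops to a single bond.

A: At the transition state the labelled atoms bear about as much charge, signs aside, as at the reactant end of the path. In every 100 steps computed alike whose labelled atoms bear about as much charge, signs aside, at the transition state, acetonitrile in the conductor-like model lowers the barrier in 46, raises it in 18 and leaves it about the same in 36: this step belongs to the 18 with the higher barrier; in SMD acetonitrile raises this step's barrier.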